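Both members share one skeleton, and the hydroxy member's step reads `[H]/N=[C:3]([C:2](=O)O)/[CH:7]=[CH:4]\N>>N=[C:3]=[CH:7][CH:4](N)[C:2](=O)O`. In the reactant `[H]/N=[C:3](/[CH:7]=[CH:4]\N)[C:2](=O)O` the carbonyl carbon C2 is bonded to the imine carbon C3. C3 carries the imine nitrogen and is bonded to C7, and C7 is double-bonded to C4, which bears the amino group. In the product `N=[C:3]=[CH:7][CH:4](N)[C:2](=O)O` C2 sits on C4. Between the two drawings C2-C4 forms and C2-C3 breaks, C3-C7 rises to a double bond, and C7-C4 drops to a single bond. At the transition state the reacting atoms form a ring of four atoms. The second member, `[H]/N=[C:3](/[CH:7]=[CH:4]\N)[C:2](C)=O`, gives `C[C:2](=O)[CH:4](N)[CH:7]=[C:3]=N` by the same changes. The one difference is the group on C2 beside the carbonyl oxygen, hydroxy in one case and methyl in the other. The varied group thus stands directly on the atom that exchanges one bond for another.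

From the structures the forecaster pictured the step as an attack of the enamine carbon on the carbonyl carbon of the migrating group, probably mistakenly, since the new bond forms at C4 and the nucleophilic end of the enamine is C7. On that picture it reasoned that a hydroxy group would feed a lone pair into the carbonyl and should leave that carbon less willing to accept the attack. The forecaster thought that a methyl group would do nothing of the kind. It reasoned that the hydroxy group would also stabilise the reactant through a contact with the neighbouring imine nitrogen, and that this advantage would be given up at the bridged saddle point. The forecaster expected the methyl member to have the lower barrier by a clear margin.

For what follows, energies are given in electronic energy at B3LYP-D3/TZVP in the gas phase, unless something else is named, and a barrier is counted from the reactant as the data set optimised it on its own. The energies are the RGD1 data set's own, at B3LYP-D3/TZVP; the set assigned each saddle point to its reaction with a trained classifier and reports no path followed from any of them at a DFT level; bond orders and charges are ours, at B3LYP-D3(BJ)/def2-SVP on the data set's geometries. On the two barriers: the blind forecast that the methyl member would have the lower barrier does not hold: the barrier in electronic energy at B3LYP-D3/TZVP in the gas phase (above the reactant as the data set optimised it on its own) for the hydroxy member, 76.5 kcal/mol, is lower than that for the methyl member, 82.0 kcal/mol. As for the size of the gap, the blind forecast of 3.0 kcal/mol for the gap by which the methyl member would lie below the other, both barriers taken in electronic energy at B3LYP-D3/TZVP in the gas phase (above the reactant as the data set optimised it on its own), came out 8.5 kcal/mol too large. Set side by side, the barrier in electronic energy at B3LYP-D3/TZVP in the gas phase (above the reactant as the data set optimised it on its own) of the hydroxy member lies 5.5 kcal/mol below that of the methyl member.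

The transition states come next, and the charges are IAO charges and the bond orders are of Wiberg's kind, in the IAO basis, at B3LYP-D3(BJ)/def2-SVP on the data set's geometries. The varied group stands on C2, and the charge on that atom is the natural thing to ask about. The calculation finds that the charge on C2 at the transition state of the methyl member, 0.25 e, is more negative than that at the transition state of the hydroxy member, 0.35 e. C4 is the atom that receives the migrating carbon, and there the charge on C4 at the transition state of the hydroxy member, 0.09 e, is more positive than that at the transition state of the methyl member, 0.06 e. C3 is the atom that gives C2 up. It carries a charge of 0.19 e on C3 at the transition state of the hydroxy member and a charge of 0.17 e on C3 at the transition state of the methyl member. On the bonds C2-C4 and C2-C3, the two members are about the same in the mean share of their change in bond order that the two forming and breaking bonds have made and the synchronicity, all at the transition state. On the position of the saddle point, the transition state is early in both members. What remains is the product side of each step, where the reaction energy in electronic energy at B3LYP-D3/TZVP in the gas phase (between the molecules of the two sides, each as the data set optimised it on its own) for the methyl member, 24.3 kcal/mol, is higher than that for the hydroxy member, 15.4 kcal/mol.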